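How far has this reaction come by the time it reaches its saddle point, and where does that put it among steps of its class?

Let us begin at the reactant end of the path, where the two partners are as drawn and no bond has started to change: `C[N-:8][N+:5]#[C:4]C(F)(F)F.CN(C)[C:9]#[N:3]>>CN(C)[c:9]1[n:8](C)[n:5][c:4](C(F)(F)F)[n:3]1`. The step drawn here, read from left to right, is a 1,3-dipolar cycloaddition of a nitrile imine to a nitrile.

Take the nitrile imine, `C[N-:8][N+:5]#[C:4]C(F)(F)F`, atom by atom. Its reacting atoms are a row of three: N8, N5 and C4. N8 carries a methyl group and the formal negative charge. N5 carries the formal positive charge and has no group of its own. It is joined to C4 by a triple bond. C4 carries the trifluoromethyl group.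

Now the nitrile, `CN(C)[C:9]#[N:3]`. Its reacting atoms are a pair, C9 and N3, joined by a triple bond. C9 carries the dimethylamino group, and N3 is the end of the chain and carries nothing.

Read across to the product, `CN(C)[c:9]1[n:3][c:4](C(F)(F)F)[n:5][n:8]1C`. C4 and N3 are bonded there, and so are N8 and C9. Two bonds form, then, C4-N3 and N8-C9, and each of them joins one partner to the other. No link of the reactants breaks outright. The two triple bonds of the reactants, C4-N5 and N3-C9, are ring bonds in the product, and N5-N8 is a ring bond as well. The ring has five members and runs from C9 to N8, N5, C4 and N3, then back to C9. The formal charges of the nitrile imine are gone, and the product is drawn with none.

Each group has stayed on its atom: the methyl group on N8, the trifluoromethyl group on C4, the dimethylamino group on C9. In the ring, N8 with its methyl group therefore stands next to C9 with its dimethylamino group. N5 and N3, both without a group, stand on either side of C4.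

At the saddle point the reacting atoms form a ring of five atoms. The question for the path is what share of the bond changes has been made at that point. At B3LYP-D3(BJ)/def2-SVP in the gas phase: electronic energies, counted from the complex of the two partners; a bond's progress is the share made of its change in Wiberg bond order between the path's two ends. 8.9 kcal/mol up to the saddle point, -83.0 kcal/mol from end to end of the path. The saddle point has C4-N3 at 1.93 Å (bond order 0.36) and N8-C9 at 2.93 Å (bond order 0.06). At the saddle point the two forming bonds have come 16% of their way on the mean; its class, 47 steps computed alike, has a median of 17%, with eight of ten from 15% to 18%: this step lies at the lower edge of that span, within a point of its end. Of these steps the half with a reaction energy of -78.0 kcal/mol or under has its saddle points at a median of 17%, the other half at 17%: within a point of each other: in this class the two halves do not part; this step is of the more downhill half. Three classes, computed alike and ordered by their median reaction energies, each with that median and, behind it, the median of how far the bonds have come at its saddle points: this step's own class, 47 steps: -78.0 kcal/mol, 17%; 49 steps of the kind a 1,3-dipolar cycloaddition of a diazo compound to a thiocarbonyl group: -23.1 kcal/mol, 31%; 90 steps of the kind a 1,3-shift of a silyl group from nitrogen to oxygen: +4.7 kcal/mol, 50%. A next step of this step's class has 2 points to allow for around the class's median: eight of ten or more of its steps keep within that.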